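The drawn structures come before anything else: `C(NC(=S)N1N=C(C[C@@H:3]1[c:7]1ccc[nH]1)c1ccc(cc1)OC)C.[N:2]1([O:5])C(c2c(C1=O)cccc2)=O>>[C:3]1(N(N=C(c2ccc(cc2)OC)C1)C(=S)NCC)[c:7]1ccc[nH]1.c1ccc2c(c1)C([N:2]([OH:5])C2=O)=O`. On the left, the substrate carries H3 on C3, a ring carbon bonded to a ring nitrogen and, through C7, to a pyrrole ring. Its partner, the phthalimide oxyl, has the radical oxygen O5 on N2. On the right, C3 has lost H3 and O5 carries it, so the C3-H3 bond breaks and the H3-O5 bond forms. As drawn, the step is a hydrogen atom transfer to the phthalimide N-oxyl radical.

What has to be known here? The height of the barrier, and the lengths of C3-H3 and H3-O5 in the transition structure. The forecaster saw the structures, the bonds that change, the method and what was asked, and no number.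

What would make C3-H3 easy to break? The forecaster thought that bond unusually weak. It reasoned that the radical left on C3 should be stabilised by the lone pair of the adjacent ring nitrogen and by delocalisation into the pyrrole ring. It also expected a fairly strong oxygen-hydrogen bond in the hydroxy imide, so the step should release energy. The forecaster expected partial charge transfer from substrate to radical to help the transition state further.

What might work against that? The radical would have to approach a tertiary ring centre past the pyrrole and the thiocarbamoyl group. The substrate's nitrogen-hydrogen groups should bind to the oxyl or carbonyl oxygens, and some of that binding would be given up at the transition state. That loss should raise the barrier. The forecaster assumed that zero-point loss of the stretching mode would lower the electronic barrier, and the ordered arrangement should add some back in free energy.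

As for the lengths, the forecaster reasoned that a step releasing energy should have a somewhat early transition state. It expected the hydrogen near the midpoint, slightly closer to carbon.

How high, then, is the barrier? Gas-phase free energy (low modes after Grimme, 1 atm and 298 K) is meant, measured from the complex of both partners. Behind the geometries and energies stands OrbMol v2, which is a neural network potential. The potential was built to copy ωB97M-V with def2-TZVPD. Electronic energies were corrected by a small network taught on related steps at the potential's target DFT level. The step faces a barrier that comes to 21.3 kcal/mol. The blind forecast of 9.0 kcal/mol for the barrier came out 12.3 kcal/mol too low. One arrangement and conformer of the partners was followed, and a lower one is not ruled out.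

What of the bonds beside the reacting atoms? For the link to the pyrrole ring, the calculation shows a C3-C7 separation of 1.50 Å at the reactant end, then C3-C7 at 1.46 Å at the saddle and C3-C7 at 1.40 Å at the end of the path. For the nitrogen-oxygen bond of the phthalimide oxyl, it shows N2-O5 at 1.25 Å at the reactant end of the path, then N2-O5 at 1.32 Å in the transition state and N2-O5 at 1.36 Å in the path's last minimum.

Now the bond that breaks. The optimised structures have a C3-H3 length of 1.09 Å at the path's start and C3-H3 at 1.29 Å in the transition state. The guess of 1.26 Å for C3-H3 was 0.03 Å too short.

And the bond that forms? The computed structures show H3-O5 at 0.98 Å at the product end of the path and H3-O5 at 1.28 Å at the transition state. The forecast of 1.30 Å for H3-O5 ended up 0.02 Å too long. A hydrogen bond that is not drawn joins the former H3 to a sulfur at the end. The correction enters the electronic energy only, and the thermal terms are the potential's own.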